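`[N-:1]=[N+:4]=[O:8].C[C:7](CC#N)=[CH2:6]>>C[C@:7]1(CC#N)[N:1]=[N:4][O:8][CH2:6]1`

`[N-:1]=[N+:4]=[O:8].C[C:7](C1CCC1)=[CH2:6]>>C[C@:7]1(C2CCC2)[N:1]=[N:4][O:8][CH2:6]1`

Read from left to right, both reactions drawn here are of one class: each is a 1,3-dipolar cycloaddition of nitrous oxide to an alkene.

Common to the cyanomethyl member and the cyclobutyl member are the nitrous oxide molecule and the core of the alkene. Nitrous oxide is a chain of three atoms, N1, N4 and O8, with the central N4 formally positive and the terminal N1 formally negative. In each alkene, C6 is a terminal methylene carbon double-bonded to C7, and C7 bears a methyl group and one further group. In both reactions two new bonds form, O8-C6 and N1-C7, and no bond is drawn as breaking. O8-N4 drops to a single bond, and C6-C7 drops to a single bond. The one group that is changed is the further group on C7: in the cyanomethyl member it is a methylene carrying a cyano group, and in the cyclobutyl member it is a saturated four-membered carbon ring joined through one of its ring carbons. This group sits directly on C7, an alkene carbon that takes up the new bond to N1. Each product is a five-membered ring of C7, N1, N4, O8 and C6, with a double bond N1-N4 and with C7 carrying the methyl group and the changed group.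

Each structure is the one optimised in the gas phase, with the solvent model added by a single-point calculation; the barriers are given in electronic energy, all of them at B3LYP-D3(BJ)/def2-SVP; a barrier means, for both members, the height above the separated molecules; which barrier is the lower is said only for gaps over 1.0 kcal/mol.

In the gas phase the barrier is 25.1 kcal/mol for the cyanomethyl member and 24.3 kcal/mol for the cyclobutyl member: 0.8 kcal/mol apart, and so too close to call.

The cyanomethyl member comes to a barrier of 25.6 kcal/mol in a conductor-like polarizable continuum model of acetonitrile, the cyclobutyl member to one of 24.4 kcal/mol; the cyclobutyl member's is the lower by 1.2 kcal/mol.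

With the change of medium the cyanomethyl member's barrier moves by +0.5 kcal/mol and the cyclobutyl member's by +0.1 kcal/mol; taken as the cyclobutyl member's barrier less the cyanomethyl member's, the gap is -0.8 kcal/mol in the gas phase and -1.2 kcal/mol in the conductor-like model of acetonitrile, a move of 0.4 kcal/mol.

Taking the counted pairs of the class together, 214 pairs of 201 reactions, the sizes of the moves have these medians: 0.4 kcal/mol for a barrier, 0.5 kcal/mol for a gap; for eight of ten gaps the move is 1.0 kcal/mol or less; of the 120 pairs whose gap is called in the gas phase, the order in the conductor-like model of acetonitrile is the same in 108, the reverse in none and too close to call in 12; this pair is among those counted.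

As for a further pair of this class, the gap in the gas phase stands for the gap in the conductor-like model of acetonitrile, give or take 1.0 kcal/mol in eight cases of ten; a barrier by itself moves by 0.4 kcal/mol in the median, no further than a gap (0.5 kcal/mol); these numbers leave aside how near the continuum model comes to the truth.

The gap of this pair moves by 0.4 kcal/mol, which lies within the 1.0 kcal/mol that covers eight cases of ten; the order of the two is too close to call in the gas phase and called in the conductor-like model of acetonitrile, with the cyclobutyl member the lower.

How often such an estimate holds was counted on some computed cases of the class; for further cases it may hold less often.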